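Question: starting from `C=C1[CH:4](N)[CH:1]1[CH2:5][C:3](C)=O`, how does the step to `C=C([CH:4](N)[C:3](C)=O)[CH:1]=[CH2:5]` run along its path, where does its transition state lie, and how high is the climb?

Read the structures as drawn. The reactant holds a ring of three carbon atoms that carries an exocyclic methylene group. Two of the ring atoms are C4 and C1. C4 bears the amino group. C1 bears the methylene carbon C5 as a side chain, and C5 is joined to the carbonyl carbon C3, which also carries a methyl group. In the product the small ring is gone. C4 keeps its amino group and is now bonded to C3. The list of changes is short: C4-C3 forms, C4-C1 breaks, C3-C5 breaks, and C1-C5 rises to a double bond. That new double bond stands next to the former exocyclic methylene unit, so the product is drawn as a diene. The reacting atoms C4, C1, C5 and C3 make up a ring of four atoms at the transition state.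

What would one expect from these structures alone? The forecaster reasoned that the amino group on C4 could feed electrons toward C4 as the ring bond stretches. It reasoned that the carbonyl group should make C3 ready to accept C4 once the ring bond is largely gone. The forecaster therefore expected C4-C1 to give way ahead of C3-C5, and it pictured a ring-opening stage followed by a migration stage within one transition state. The forecaster thought that a large release of energy would pull the transition state toward the reactant side, but it judged that the reorganisation around C3 should push it back to the middle. The forecaster assumed that the amino group would cheapen the ring opening, while it thought that the migration of the acetyl group would remain costly.

Now the path itself, from the reactant end. Two conventions come in here: unless something else is named, an energy here is an electronic energy at B3LYP-D3(BJ)/def2-SVP in the gas phase, and a barrier is counted from the minimum at the reactant end of the path; charges are IAO charges and bond orders are Wiberg bond orders in the IAO basis.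

Look at the ring bond and at the bond that holds the acetyl group at the start of the stretch. 1% into the stretch of the path in which the bonds change, the electronic energy at B3LYP-D3(BJ)/def2-SVP in the gas phase stands at 17.8 kcal/mol above the minimum at the reactant end of the path; C4-C3 is 2.67 Å long (bond order 0.02), C4-C1 is 1.68 Å long (0.79), C3-C5 is 1.52 Å long (0.96).

The next place to look is the top of the path, where all three bonds around C4 and C3 can be inspected side by side. 61% into that stretch the energy stands at 55.6 kcal/mol; C4-C3 is 2.28 Å long (bond order 0.28), C4-C1 is 2.18 Å long (0.16), C3-C5 is 1.94 Å long (0.45). Where does the saddle point lie? The transition state comes at 61% of the stretch of the path in which the bonds change.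

Do the bonds change one by one? For the ring bond, C4-C1 is half changed at 34% of that stretch, and for the bond to the acetyl carbon, C3-C5 is half changed at 60% of that stretch. As to the sequence, the blind forecast that C4-C1 would change before C3-C5 along the path holds: along the path C3-C5 lags behind C4-C1. The forecast that the path would run in two stages does not hold: the path has a single stage. On the place of the saddle point, the forecast that the transition state would be central holds: judged by how far the bond changes have come, the transition state is central.

How high is the climb? The path's own top corresponds to a barrier of 55.6 kcal/mol in electronic energy above the minimum at the reactant end of the path at B3LYP-D3(BJ)/def2-SVP in the gas phase. A single-point energy on the same geometries yields a barrier of 62.7 kcal/mol in electronic energy above the minimum at the reactant end of the path at ωB97M-V/def2-TZVP//B3LYP-D3(BJ)/def2-SVP in the gas phase. For the height, the blind forecast of 32.0 kcal/mol for the barrier in electronic energy above the minimum at the reactant end of the path at B3LYP-D3(BJ)/def2-SVP in the gas phase came out 23.6 kcal/mol too low.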